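`CC(=O)O/[CH:4]=[CH:5]/[CH2:6][O:1][C:2](C)=[CH2:8]`

An acetoxy group sits on C4, which also carries one hydrogen and is doubly bonded to C5. C5 bears one hydrogen and is joined to the methylene carbon C6, and C6 is bonded to the ether oxygen O1. On the other side of O1 stands C2, which carries a methyl group and is doubly bonded to C8, an unsubstituted methylene end. The reactant `[CH2:8]=[C:2](C)[O:1][CH2:6]/[CH:5]=[CH:4]/OC(C)=O` is therefore an open-chain ether with one carbon-carbon double bond on each side of O1, and it has no stereocentre. As drawn, the acetoxy group and C6 lie on opposite sides of the double bond between C4 and C5. Labelled on its reacting atoms, the step is `CC(=O)O/[CH:4]=[CH:5]/[CH2:6][O:1][C:2](C)=[CH2:8]>>CC(=O)O[C@H:4]([CH2:8][C:2](C)=[O:1])[CH:5]=[CH2:6]` The new bond C8-C4 forms between the methylene end and the acetoxy-bearing carbon, while O1-C6 breaks. In the same step, C2-O1 rises to a double bond and C6-C5 rises to a double bond, while C8-C2 drops to a single bond and C5-C4 drops to a single bond. The six reacting atoms O1, C2, C8, C4, C5 and C6 form a ring in the transition state, and its shape is a boat. Two of these ring atoms carry a group other than hydrogen: C2 has the methyl group and C4 has the acetoxy group. The product `[CH2:6]=[CH:5][C@@H:4]([CH2:8][C:2](C)=[O:1])OC(C)=O` is again an open chain. O1 is now the carbonyl oxygen of a methyl ketone, with the methyl group still on C2. C8 is a methylene group linking C2 to C4. C4 keeps the acetoxy group and its hydrogen and is now a stereocentre, bonded to C8 and C5. C5 and C6 make up a terminal vinyl group on C4, with C6 as its methylene end.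
A card of this reaction's class is counted over 42 reactions that we have computed ourselves, each with a path that joins its two ends; each is, as drawn, a Claisen-type [3,3]-sigmatropic rearrangement of an allyl vinyl or allyl aryl ether, sulfide or amine; all of them are computed here along the path that passes through a boat-shaped saddle point, start from a 2,6-disubstituted allyl vinyl ether, and vary in the (E) group on the end carbon of the allyl part, with a methyl group on the oxygen-bearing vinyl carbon. At ωB97M-V/def2-TZVP//B3LYP-D3(BJ)/def2-SVP in the gas phase, all energies are electronic; a barrier counts from the minimum at the reactant end of the path. From 33.7 kcal/mol to 35.5 kcal/mol run the middle eight tenths of the card's barriers; the median of all is 34.9 kcal/mol. With each member left out in turn, the median of the others misses its barrier by 0.5 kcal/mol on the mean and comes within two kcal/mol for 98% of them. Left out in its turn, this reaction is given 35.0 kcal/mol. Computed for this reaction itself, the barrier is 33.6 kcal/mol. Against the card's middle eight tenths this barrier lies at the span's lower edge. The estimate came out 1.4 kcal/mol too high, a miss larger than the card's mean error of 0.5 kcal/mol. At the saddle point, C8-C4: between 2.38 Å and 2.45 Å in eight of ten of the card's reactions, 2.42 Å by the card's estimate, 2.40 Å in the calculation; O1-C6: between 1.93 Å and 2.02 Å in eight of ten of the card's reactions, 1.97 Å by the card's estimate, 1.98 Å in the calculation. By how far its bonds have changed, this is a central transition state.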